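Look at what sits at the reacting atoms in `C[CH:4]=[N+:7]=[N-:2].COC(=O)[C:1]#[N:3]>>COC(=O)[C:1]1=[N:3][N:2]=[N:7][C@@H:4]1C`: a methyl group and one hydrogen on C4 of the diazo compound, and an ester group on C1 of the nitrile. The step drawn here, read from left to right, is a 1,3-dipolar cycloaddition of a diazo compound to a nitrile.

The diazo compound is a short chain of three reacting atoms. C4 is doubly bonded to N7, which carries the formal positive charge, and N7 is doubly bonded to the terminal N2, which carries the formal negative charge. Neither nitrogen bears any other group. In the nitrile, C1 and N3 share a triple bond. N3 is the end of the molecule and bears nothing else, while C1 is joined to the carbonyl carbon of the ester group, whose single-bonded oxygen carries a methyl group. Neither starting molecule contains a ring.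

Two bonds form, each joining an end of the diazo chain to an end of the nitrile: C4-C1 between the two carbons, and N2-N3 between the two nitrogens. C4-N7 drops to a single bond. C1-N3 is a triple bond in the nitrile and a double bond in the product. N7-N2 is drawn as a double bond on both sides. The ester group and the methyl group on C4 take no part in these changes.

New in the product is a ring of C1, N3, N2, N7 and C4, with the formal charges on N7 and N2 gone. C4 is now a stereocentre, its configuration defined as drawn, and it bears the methyl group, its hydrogen and two ring bonds.

Counted from the separated molecules: electronic energies, gas phase, geometries from B3LYP-D3(BJ)/def2-SVP throughout. 13.0 kcal/mol at B3LYP/def2-SVP, 7.3 kcal/mol at B3LYP-D3(BJ)/def2-SVP: this step's barrier moves by -5.7 kcal/mol between the two. In its class, 44 steps computed alike, the same change comes to -6.6 kcal/mol in the median and to between -8.7 kcal/mol and -5.2 kcal/mol in eight of ten: this step lies inside that span. In eight of ten or more of these steps the class's median, added to the barrier at B3LYP/def2-SVP, gave the barrier at B3LYP-D3(BJ)/def2-SVP to within 2.1 kcal/mol: on a next step of the class computed alike allow for that much. For this step the sum is 6.4 kcal/mol and the barrier at B3LYP-D3(BJ)/def2-SVP 7.3 kcal/mol: 0.9 kcal/mol apart, within the allowance; with nothing added the two barriers lie 5.7 kcal/mol apart; this step is one of the 44 steps counted.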